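Two bonds have to be made in `C=[C:7]=[O:4].C[CH:6]=[C:2]=O>>C=[C:7]1[O:4][C:2](=O)[C@@H:6]1C`: C6-C7 and C2-O4. Nothing has to be broken outright. C6-C2 drops to a single bond, and C7-O4 drops to a single bond. So each partner gives up one of its two adjacent double bonds and keeps the other.

Take the left partner, plain ketene. Its middle carbon C7 is double-bonded to a methylene group on one side and to O4 on the other, and O4 ends the chain. In the product C7 still holds that methylene group by a double bond, now outside the ring, and O4 is a ring oxygen, singly bonded to C7 and to C2.

The right partner is methylketene. C6 carries the methyl group and one hydrogen, and C2 carries the unlabelled oxygen. In the product C2 is the carbonyl carbon of an ester, double-bonded to that oxygen and singly bonded to O4 and to C6. C6 has become a saturated carbon with four different groups on it: methyl, hydrogen, C2 and C7. It is the one stereocentre, and the product is drawn as a single enantiomer.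

Follow the ring: C7, O4, C2, C6 and back to C7. That is four atoms, so the product is a four-membered lactone with a methylene group on the ring carbon next to oxygen. Each partner brings two of the four ring atoms, and each new bond joins an atom of the ketene to an atom of the methylketene. C2 bonds to the oxygen of the ketene, and C6 bonds to its middle carbon.

How high is the saddle point between the complex of the two partners and this lactone?

Each number in a solvent rests on single points at the gas-phase geometries, in electronic energy at B3LYP-D3(BJ)/def2-SVP, and is set against the gas phase; the barrier is counted from the complex of the two partners; up to 0.5 kcal/mol counts as about the same. The calculation finds a barrier of 22.3 kcal/mol in the gas phase. The conductor-like model lowers the barrier by 6.5 kcal/mol in acetonitrile and lowers it by 3.4 kcal/mol in toluene. SMD lowers the barrier by 7.0 kcal/mol in acetonitrile and lowers it by 3.3 kcal/mol in toluene. For each solvent the two continuum models, the conductor-like one and SMD, give barriers within 0.5 kcal/mol of each other. The charges are IAO charges. The labelled atoms as drawn are C7 and O4 of the ketene and C6 and C2 of the methylketene; C6-C7 and C2-O4 form between them, C6-C2 drops to a single bond, and C7-O4 drops to a single bond. The labelled atoms bear about as much charge, whatever its sign, at the transition state as at the reactant end of the path: within 0.10 e. In every 100 of the 8,461 steps computed alike whose labelled atoms bear about as much charge, signs aside, at the transition state, within 0.10 e, acetonitrile in the conductor-like model lowers the barrier in 54, raises it in 13 and leaves it about the same in 33: this step belongs to the 54 with the lower barrier; in SMD acetonitrile lowers this step's barrier.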